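Notes for later, starting from the reactant end of the path. The step as drawn: `COCc1cccc[c:1]1[O:7][C:3](SC)=[S:4]>>COCc1cccc[c:1]1[S:4][C:3](SC)=[O:7]`. As drawn, from left to right, this step is a 1,3 shift of an aryl group from oxygen to sulfur in O-aryl thiono compounds.

Read the left side atom by atom. C1 is a ring carbon and carries O7. O7 is singly bonded to C3. C3 is double-bonded to S4 and also carries a methylthio group. The methoxymethyl group stands on the ring carbon next to C1. It is drawn alike on both sides of the arrow, and the methylthio group on C3 is too.

Now the right side. C1 carries S4, S4 is singly bonded to C3, and C3 is double-bonded to O7. C3 stays bonded to both O7 and S4 on both sides of the arrow. So the drawn change comes down to this: C1-S4 forms and C1-O7 breaks. O7-C3 rises to a double bond, and C3-S4 drops to a single bond.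

Things to pin down while walking the path: where S4 and O7 stand around C1, where the top of the path lies, how high it is, and how far the bonds on C1 have changed there.

Conventions for these notes: unless the sentence names something else, read every energy as electronic energy at B3LYP-D3(BJ)/def2-SVP in the gas phase and every barrier as measured from the minimum at the reactant end of the path. Also, the charges are IAO charges and the bond orders are of Wiberg's kind, in the IAO basis.

Take C1 and its two partners, S4 and O7. Where do S4 and O7 stand relative to C1? 2% into the stretch of the path in which the bonds change, the electronic energy at B3LYP-D3(BJ)/def2-SVP in the gas phase stands at 17.2 kcal/mol above the minimum at the reactant end of the path; C1-S4 is 2.62 Å long (bond order 0.06), C1-O7 is 1.46 Å long (0.89).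

Next, the top of the path. Where does the transition state lie? The transition state is reached at 49% of the stretch of the path in which the bonds change. How high is it? The calculation finds a barrier of 40.2 kcal/mol in electronic energy above the minimum at the reactant end of the path at B3LYP-D3(BJ)/def2-SVP in the gas phase. Beside it stands a barrier of 41.6 kcal/mol in electronic energy above the minimum at the reactant end of the path at ωB97M-V/def2-TZVP//B3LYP-D3(BJ)/def2-SVP in the gas phase. How far have the two bonds on C1 changed at that point? The two forming and breaking bonds have made 53% of their change in bond order at the transition state, on average: by that measure (under 40% early, over 60% late) it is central; where it lies on the way, in per cent of the stretch, is another measure.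

Now C1 again, with S4 and O7, on the other side of the top. 96% into the stretch of the path in which the bonds change, the electronic energy at B3LYP-D3(BJ)/def2-SVP in the gas phase stands at 15.4 kcal/mol above the minimum at the reactant end of the path; C1-S4 is 2.01 Å long (bond order 0.93), C1-O7 is 2.26 Å long (0.04). From the point at 96% of that stretch the energy has 27.8 kcal/mol yet to fall to the minimum at the product end of the path. The step has a reaction energy of -12.4 kcal/mol in electronic energy between the minima at the two ends of the path at B3LYP-D3(BJ)/def2-SVP in the gas phase.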